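Question: which bonds change in this step, and what barrier does each of two kinds of calculation give it?

In `C[C:9](N[C:7]1([OH:6])N[C:1]1(C)C)=[O:2]>>C[C:9]1([OH:2])N[C:7](=[O:6])N[C:1]1(C)C`, C7 carries a hydroxyl group of O6 and H6 and an acetylamino nitrogen, C1 carries two methyl groups, and C9 is the carbonyl carbon of the acetyl group, with a methyl group of its own and O2 as its oxygen. The steps classed with this one are steps that start from one molecule, taken from two public data sets and computed anew; they share one pattern of bonds with it: a carbon-carbon bond forms, a hydrogen-oxygen bond forms, a carbon-carbon bond breaks, a hydrogen-oxygen bond breaks, a carbon-oxygen single bond becomes a double bond and a carbon-oxygen double bond becomes a single bond. The class takes in which changing bonds share an atom and leaves out all else in a structure; in size the members go up to 10 non-hydrogen atoms.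

C7 and C1 are two corners of a three-membered ring whose third corner is a nitrogen bearing a hydrogen. The side chain is a secondary amide: its nitrogen bears a hydrogen and links C7 to C9. The path from C7 to O2 runs through that nitrogen and C9.

In the step, C1-C7 breaks, which opens the three-membered ring at its carbon-carbon edge. C9-C1 forms, a new carbon-carbon bond between a ring carbon of the reactant and the carbonyl carbon. H6 passes from one oxygen to the other: O6-H6 breaks and O2-H6 forms. C7-O6 rises to a double bond and C9-O2 drops to a single bond. At the saddle point C1, C7, O6, H6, O2 and C9 form a ring of six atoms.

The product is a five-membered ring of C1, C9, C7 and the two nitrogens, a cyclic urea with O6 as the carbonyl oxygen on C7. C9 now bears a hydroxyl group of O2 and the former H6, and C1 is bonded to C9.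

Geometries from B3LYP-D3(BJ)/def2-SVP; on them electronic energies in the gas phase, barriers from the minimum at the reactant end of the path. This step's barrier reads 55.4 kcal/mol at B3LYP-D3(BJ)/def2-SVP and 60.3 kcal/mol at ωB97M-V/def2-TZVP, a move by +4.9 kcal/mol. Over 178 steps of the class, computed alike, that change has a median of +4.3 kcal/mol; its middle eight tenths run from +1.9 kcal/mol to +7.0 kcal/mol: this step lies inside that span. For a next step of this class computed alike, add the class's median to its barrier at B3LYP-D3(BJ)/def2-SVP and allow 2.7 kcal/mol either way for the barrier at ωB97M-V/def2-TZVP: eight of ten or more of the counted steps lay inside. This step itself: 55.4 kcal/mol at B3LYP-D3(BJ)/def2-SVP against 60.3 kcal/mol at ωB97M-V/def2-TZVP, 4.9 kcal/mol apart; with the median added 59.7 kcal/mol, 0.6 kcal/mol apart: within the allowance. This step belongs to the 178 steps counted.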